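`C/[N:2]=[C:3](/C)[C:5](O)=[C:4]=O`

The ring of atoms in which the bonds change has four members at the saddle point, N2, C3, C5 and C4, in the step `C/[N:2]=[C:3](/C)[C:5](O)=[C:4]=O>>C[N:2]1[C:4](=O)[C:5](O)=[C:3]1C`. The bonds that change in this step: a carbon-nitrogen bond forms, a carbon-carbon single bond becomes a double bond, a carbon-carbon double bond becomes a single bond and a carbon-nitrogen double bond becomes a single bond; the members of its class, steps that start from one molecule, drawn from a public data set and recomputed here, share this pattern. For the class it counts which bonds change and which of them share an atom, nothing else in the molecule; no member has more than 9 non-hydrogen atoms.

The reactant is one open chain with an imine at one end and a ketene at the other. N2 is the imine nitrogen: it bears a methyl group and holds a double bond to C3. C3 bears a second methyl group and is tied by a single bond to C5. C5 carries a hydroxyl group and holds a double bond to C4, and C4 holds a double bond to its oxygen. Along the chain, N2 and C4 are the two ends of a stretch of four atoms, with C3 and C5 between them. The new bond N2-C4 forms and joins those two ends. C5-C4 drops to a single bond, C5-C3 rises to a double bond and C3-N2 drops to a single bond. The product is a four-membered ring amide: N2 now bears three single bonds, C4 is the ring's carbonyl carbon, and the new double bond of the ring links C3, with its methyl group, to C5, with its hydroxyl group.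

The two barriers told here count from the minimum at the reactant end of the path; in this class one molecule passes through the saddle point; all at B3LYP-D3(BJ)/def2-SVP in the gas phase, the geometries and harmonic frequencies too. Vibrations keep half a quantum each even at absolute zero: the zero-point energy; its change on the way to the saddle point goes into the barrier. -1.1 kcal/mol: that is the correction of this step, whose barrier is 25.3 kcal/mol in electronic energy and 24.2 kcal/mol with zero-point energy. Over 212 counted steps of the class: a median correction of -1.3 kcal/mol, -2.0 kcal/mol to -0.8 kcal/mol for four in five; this step's correction lies inside that range. With only the electronic barrier of a further step in hand: take off 1.3 kcal/mol, keep 0.7 kcal/mol as margin; at least four of five counted steps lay inside. The rule's answer for this step is 24.0 kcal/mol, the calculated barrier 24.2 kcal/mol; they part by 0.2 kcal/mol: inside the margin.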